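Question: trace the step `CC[C:2](/[CH:3]=[N:1]/COC(C)=O)=[N+:4]=[N-:7]>>CC[c:2]1[cH:3][n:1](COC(C)=O)[n:7][n:4]1` from the reactant end to the product end and state where its transition state lies.

Answer: in the reactant `CC[C:2](/[CH:3]=[N:1]/COC(C)=O)=[N+:4]=[N-:7]`, C2 carries an ethyl group and the diazo unit, in which N4 is the atom bonded to C2 and N7 is the terminal nitrogen. Formally N4 bears the positive charge and N7 the negative one. Next to C2 stands C3, which carries one hydrogen and is joined by a double bond to N1, the imine nitrogen. On N1 sits a methylene group, and that methylene is linked through oxygen to an acetyl group. The ethyl group and this acetoxymethyl chain stand on the same atoms in the product `CCc1cn(COC(C)=O)nn1`, whose ring, as drawn, has five members.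

The step drawn here, read from left to right, is a ring closure of an alpha-diazoimine to a 1,2,3-triazole. Bond orders are Wiberg bond orders in the IAO basis and charges are IAO charges.

Reading the two drawings side by side, N1-N7 forms and closes the ring through C2, C3, N1, N7 and N4. C3-C2 gains double-bond character, and N1-C3 and C2-N4 each drop to a single bond. C3 keeps its hydrogen throughout, and N7 ends up between N1 and N4. What the drawings leave open is how the energy runs along the path.

Unless something else is named, an energy here is an electronic energy at B3LYP-D3(BJ)/def2-SVP in the gas phase and a barrier is counted from the minimum at the reactant end of the path. The bond to watch is N1-N7, and in the calculation once 1% of the stretch of the path in which the bonds change lies behind, the electronic energy at B3LYP-D3(BJ)/def2-SVP in the gas phase has come to 5.9 kcal/mol above the minimum at the reactant end of the path; N1-N7 measures 2.63 Å (bond order 0.13). The path runs in one stage.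

Where does the transition state lie? 28% of the stretch of the path in which the bonds change lies before the transition state. How high is that saddle point? The calculation gives a 7.5 kcal/mol barrier at B3LYP-D3(BJ)/def2-SVP in the gas phase, in electronic energy, above the minimum at the reactant end of the path, beside a 9.2 kcal/mol barrier at ωB97M-V/def2-TZVP//B3LYP-D3(BJ)/def2-SVP in the gas phase, in electronic energy, above the minimum at the reactant end of the path. How far has the forming bond N1-N7 come there, and is the transition state early or late? Early or late is judged here by the bond order: the forming bond has come 19% of its way at the transition state (early under 40%, late over 60%), which makes it early; the place on the way, in per cent of the stretch, is a second measure. Where on the stretch does N1-N7 pass the middle of its change? N1-N7 has made half of its change by 61% of the stretch of the path in which the bonds change.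

Looking again at N1 and N7, once 97% of the stretch of the path in which the bonds change lies behind, the electronic energy at B3LYP-D3(BJ)/def2-SVP in the gas phase has come to 14.3 kcal/mol below the minimum at the reactant end of the path; N1-N7 measures 1.44 Å (bond order 1.13). The point at 97% of that stretch is not the path's end: its energy stands 9.3 kcal/mol above the minimum at the product end of the path. The step as a whole has a -23.6 kcal/mol reaction energy at B3LYP-D3(BJ)/def2-SVP in the gas phase, in electronic energy, between the minima at the two ends of the path.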